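`COC(=O)[C:4]1=[C:5](C(=O)OC)[C:10](=[O:2])[C:9](=[O:7])[O:6]1`

A: Two ester groups sit on C4 and C5, the two carbons of the ring double bond. C10 next to C5 and C9 next to O6 are adjacent carbonyl carbons, and O6 closes the five-membered ring at C4. The step as drawn is `COC(=O)[C:4]1=[C:5](C(=O)OC)[C:10](=[O:2])[C:9](=[O:7])[O:6]1>>COC(=O)[C:4]([C:5](C(=O)OC)=[C:10]=[O:2])=[O:6].[C-:9]#[O+:7]`

B: Which bonds have to change?

A: Two bonds break, O6-C9 and C9-C10, and C9 leaves with O7. O6-C4 rises to a double bond, C5-C4 drops to a single bond, and C10-C5 rises to a double bond. As drawn, from left to right, this step is a loss of carbon monoxide from a furan-2,3-dione to an alpha-oxoketene.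

B: What should the barrier be, from the structures alone?

A: The forecaster reasoned that the two ester groups would weaken the bonds around the dione. It expected the transition state to give up the delocalization of the conjugated ring. It also expected the departing carbon monoxide to rotate out of the ring plane, with its triple bond forming only late.

B: And the energy of the products?

A: The forecaster reasoned that the fragments would gain a strong triple bond and a ketene. It expected them to lose the conjugated ring, and it judged the electronic balance to be uphill.

B: What is the convention for the calculation?

A: Unless something else is named, an energy here is an electronic energy at ωB97M-V/def2-TZVP on geometries from B3LYP-D3(BJ)/def2-SVP in the gas phase, and a barrier is counted from the reactant at its lowest located minimum.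

B: And the saddle point?

A: The calculation gives a barrier in electronic energy above the reactant at its lowest located minimum at ωB97M-V/def2-TZVP//B3LYP-D3(BJ)/def2-SVP in the gas phase that comes to 22.7 kcal/mol. The blind forecast of 38.0 kcal/mol for the barrier in electronic energy above the reactant at its lowest located minimum at ωB97M-V/def2-TZVP//B3LYP-D3(BJ)/def2-SVP in the gas phase was 15.3 kcal/mol too high.

B: Now the other kinds of energy, starting with zero-point energy.

A: That step brings a barrier in electronic energy with zero-point energy above the reactant at its lowest located minimum at ωB97M-V/def2-TZVP//B3LYP-D3(BJ)/def2-SVP in the gas phase that comes to 20.2 kcal/mol. Enthalpy brings a barrier in enthalpy above the reactant at its lowest located minimum at ωB97M-V/def2-TZVP//B3LYP-D3(BJ)/def2-SVP in the gas phase that comes to 20.7 kcal/mol. The harmonic free energy stands at a barrier in free energy (harmonic, 1 atm) above the reactant at its lowest located minimum at ωB97M-V/def2-TZVP//B3LYP-D3(BJ)/def2-SVP in the gas phase that comes to 19.6 kcal/mol.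

B: What is the treatment of low modes after Grimme?

A: Each vibration's entropy lies between that of a harmonic oscillator and that of a free rotor, closer to the rotor the softer the vibration, while zero-point energy and enthalpy stay harmonic.

B: What does the saddle point come to with it?

A: The calculation arrives at a barrier in free energy (low modes after Grimme, 1 atm) above the reactant at its lowest located minimum at ωB97M-V/def2-TZVP//B3LYP-D3(BJ)/def2-SVP in the gas phase that comes to 19.6 kcal/mol.

B: And the standard state?

A: It brings a barrier in free energy (harmonic, 1 M) above the reactant at its lowest located minimum at ωB97M-V/def2-TZVP//B3LYP-D3(BJ)/def2-SVP in the gas phase that comes to 19.6 kcal/mol and a barrier in free energy (low modes after Grimme, 1 M) above the reactant at its lowest located minimum at ωB97M-V/def2-TZVP//B3LYP-D3(BJ)/def2-SVP in the gas phase that comes to 19.6 kcal/mol.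

B: From where else can the count start?

A: The end of the path is a starting point of its own, with a barrier in electronic energy above the minimum at the reactant end of the path at ωB97M-V/def2-TZVP//B3LYP-D3(BJ)/def2-SVP in the gas phase that comes to 22.7 kcal/mol.

B: Where does the step lead?

A: The path ends at a reaction energy of 6.3 kcal/mol in electronic energy between the minima at the two ends of the path at ωB97M-V/def2-TZVP//B3LYP-D3(BJ)/def2-SVP in the gas phase. The geometry level shows a reaction energy of 12.4 kcal/mol in electronic energy between the minima at the two ends of the path at B3LYP-D3(BJ)/def2-SVP in the gas phase. The separate molecules show a reaction energy of 7.2 kcal/mol in electronic energy between the separate, relaxed molecules of the two sides at ωB97M-V/def2-TZVP//B3LYP-D3(BJ)/def2-SVP in the gas phase. The blind forecast of 7.0 kcal/mol for the reaction energy in electronic energy between the separate, relaxed molecules of the two sides at ωB97M-V/def2-TZVP//B3LYP-D3(BJ)/def2-SVP in the gas phase was 0.2 kcal/mol too low, which counts as a hit.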